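How does this step run, and how high is its barrier: `COC[CH2:7][OH:9].C[C:2](C(F)(F)F)=[O:1]>>COC[CH:7]=[O:9].C[C@H:2](C(F)(F)F)[OH:1]`?

Let us start with what the drawing shows. In `COC[CH2:7][OH:9]`, C7 carries the hydroxyl oxygen O9 with its H9, and H7 sits on C7 as well. The carbon next to C7 bears a methoxy group. In `C[C:2](=[O:1])C(F)(F)F`, C2 is double-bonded to O1, and it carries a methyl group and a trifluoromethyl group. Now compare the two sides of the arrow. H7-C7 breaks and H7-C2 forms. O9-H9 breaks and H9-O1 forms. C7-O9 rises to a double bond, and C2-O1 drops to a single bond.

The step drawn here, read from left to right, is an uncatalysed transfer of two hydrogens from an alcohol to a carbonyl group.

What would one expect from these structures alone? The forecaster reasoned that the trifluoromethyl group should make C2 eager to accept hydride. It thought that this should lower the barrier. The forecaster judged that C7 would be a modest hydride donor, and that this should keep the barrier from being very low. Stretching H7-C7 was expected to be the demanding part of the climb, while the shift of H9 between the oxygens should be cheap. The forecaster concluded that H7-C2 should change before H9-O1. It reasoned that the transition state should be central, since the step should be close to thermoneutral. The path should run in one stage through a single transition state.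

Now to the calculation, and first to its terms. Energies are given in electronic energy at B3LYP-D3(BJ)/def2-SVP in the gas phase, unless something else is named, and a barrier is counted from the complex of the two partners. The bond orders are of Wiberg's kind, in the IAO basis and the charges are IAO charges.

Begin with H7-C2 and H9-O1, the two bonds that form. In the calculation, at 24% of the stretch of the path in which the bonds change the electronic energy at B3LYP-D3(BJ)/def2-SVP in the gas phase is 16.2 kcal/mol above the complex of the two partners, with H7-C2 at 1.71 Å (bond order 0.11), H9-O1 at 1.53 Å (0.14), H7-C7 at 1.12 Å (0.82), O9-H9 at 0.98 Å (0.73).

Where does the transition state lie? The transition state lies at 51% of the stretch of the path in which the bonds change. The blind forecast that the transition state would be central holds: the four forming and breaking bonds have made 50% of their change in bond order at the transition state, on average: by that measure (under 40% early, over 60% late) it is central; where it lies on the way, in per cent of the stretch, is another measure.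

How high does it stand? The calculation yields a barrier in electronic energy above the complex of the two partners at ωB97M-V/def2-TZVP//B3LYP-D3(BJ)/def2-SVP in the gas phase that comes to 32.8 kcal/mol. Beside that comes a barrier in electronic energy above the complex of the two partners at B3LYP-D3(BJ)/def2-SVP in the gas phase that comes to 27.4 kcal/mol. The blind forecast of 34.0 kcal/mol for the barrier in electronic energy above the complex of the two partners at B3LYP-D3(BJ)/def2-SVP in the gas phase lies 6.6 kcal/mol over the calculated value.

Do the bonds change together or one after the other? The blind forecast that H7-C2 would change before H9-O1 along the path stays open: the calculation does not settle it. The forecast that the path would run in one stage holds: along the path the bonds change in one stage.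

Next look at H7-C7 and O9-H9, the two bonds that break. At 75% of the stretch of the path in which the bonds change the electronic energy at B3LYP-D3(BJ)/def2-SVP in the gas phase is 16.3 kcal/mol above the complex of the two partners, with H7-C2 at 1.12 Å (bond order 0.79), H9-O1 at 0.99 Å (0.71), H7-C7 at 1.64 Å (0.13), O9-H9 at 1.49 Å (0.16).

The point at 75% of that stretch is not the path's end: its energy stands 23.1 kcal/mol above the minimum at the product end of the path. Over the step as drawn there is a reaction energy in electronic energy between the minima at the two ends of the path at B3LYP-D3(BJ)/def2-SVP in the gas phase that comes to -6.8 kcal/mol.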